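The two partners are `N/[CH:7]=[CH:2]\O` and `[H]/N=[CH:1]\[NH:5]N`. In the alkene, C7 carries an amino group and C2 a hydroxyl group, and the two carbons are joined by a double bond. In the other molecule, C1 is double-bonded to an imino nitrogen and single-bonded to N5, which itself carries a further amino group.

What has to happen to reach `[H]/N=[CH:1]\[CH:2](O)[CH:7](N)[NH:5]N`? C1-C2 forms and N5-C7 forms. N5-C1 breaks. C2-C7 drops to a single bond. The reacting atoms C1, C2, C7 and N5 form a ring of four atoms at the transition state, so the hydrazino group is handed from one carbon to another while the imine carbon is attached to the alkene.

What would one expect from these structures alone? The forecaster reasoned that the amino group on C7 makes C2 the nucleophilic end of the alkene, so that C2 should attack the imine carbon C1. It reasoned that N5 could leave C1 because the imino nitrogen would take up the charge, and that N5 would then find a C7 made cationic. The forecaster thought a four-centre exchange to be costly in itself, but it expected the hydroxyl and amino groups to steady the developing charges and so to bring the barrier down. The new carbon-carbon bond was expected to be made before the old carbon-nitrogen bond gives way. The forecaster pictured two stages through one saddle point, with the changes at N5 expected in the second of them. The forecaster judged that a partly made bond and a breaking bond just starting to stretch should give a central transition state.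

Two conventions are needed for following the path: charges are IAO charges and bond orders are Wiberg bond orders in the IAO basis, and energies are given in electronic energy at B3LYP-D3(BJ)/def2-SVP in the gas phase, unless something else is named, and a barrier is counted from the complex of the two partners.

Where do the four ring atoms stand near the reactant end? The thing to look at is the contact between C1 and C2, set beside the two bonds at N5: 26% into the stretch of the path in which the bonds change, the electronic energy at B3LYP-D3(BJ)/def2-SVP in the gas phase stands at 45.2 kcal/mol above the complex of the two partners; C1-C2 is 1.92 Å long (bond order 0.40), N5-C7 is 2.48 Å long (0.04), N5-C1 is 1.48 Å long (0.94).

How high is the top of the path? The calculation finds a barrier of 58.2 kcal/mol in electronic energy above the complex of the two partners at B3LYP-D3(BJ)/def2-SVP in the gas phase, and beside it stands a barrier of 56.3 kcal/mol in electronic energy above the complex of the two partners at ωB97M-V/def2-TZVP//B3LYP-D3(BJ)/def2-SVP in the gas phase. On the height, the blind forecast of 33.0 kcal/mol for the barrier in electronic energy above the complex of the two partners at B3LYP-D3(BJ)/def2-SVP in the gas phase came out 25.2 kcal/mol too low.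

Where on the path does that top lie? The transition state comes at 51% of the stretch of the path in which the bonds change. The blind forecast that the transition state would be central holds: judged by how far the bond changes have come, the transition state is central.

Do the bonds change one by one? Concerning the sequence: the forecast that C1-C2 would change before N5-C1 along the path holds: along the path N5-C1 lags behind C1-C2. For the two bonds at N5, along the path N5-C7 and N5-C1 change together.

Does the path divide into separate phases? As for its shape, the blind forecast that the path would run in two stages does not hold: the path has a single stage.

What remains to look at is the product end, where the question is how N5 stands toward its old and its new carbon: 100% into the stretch of the path in which the bonds change, the electronic energy at B3LYP-D3(BJ)/def2-SVP in the gas phase stands at 17.8 kcal/mol above the complex of the two partners; C1-C2 is 1.52 Å long (bond order 0.97), N5-C7 is 1.50 Å long (0.92), N5-C1 is 2.28 Å long (0.11).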